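The diene `[CH2:2]=[C:5](C)[C:7](=[CH2:6])F` carries a methyl group on C5 and a fluorine on C7, and its methylene ends are C2 and C6. The aldehyde partner is `C[CH:1]=[O:8]` in the methyl member and `[O:8]=[CH:1]C1CC1` in the cyclopropyl member. The one group that varies sits on C1, the carbonyl carbon, and C1 gains a bond in this step: C6-C1 forms, and C2-O8 forms at the carbonyl oxygen.

What should that group do to the barrier? The forecaster reasoned that a cyclopropyl ring should conjugate with the adjacent carbonyl better than a methyl group would. It expected this to stabilise the cyclopropyl aldehyde in its ground state. Part of that stabilisation should be lost as C1 pyramidalizes at the transition state. The forecaster argued that dispersion would work the other way, giving the ring extra attractive contact with the diene. It concluded that the loss of conjugation would outweigh that contact, and that the methyl member would have the lower barrier. The forecaster also guessed a size for the gap.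

Barriers are counted from the separated molecules; unless something else is named they are given in electronic energy, in the gas phase, at ωB97M-V/def2-TZVP//B3LYP-D3(BJ)/def2-SVP. The blind forecast that the methyl member would have the lower barrier holds: the barrier in electronic energy above the separated molecules at ωB97M-V/def2-TZVP//B3LYP-D3(BJ)/def2-SVP in the gas phase for the methyl member, 27.4 kcal/mol, is lower than that for the cyclopropyl member, 29.3 kcal/mol. As to the size, the blind forecast of 1.2 kcal/mol for the gap by which the methyl member would lie below the other, both barriers taken in electronic energy above the separated molecules at ωB97M-V/def2-TZVP//B3LYP-D3(BJ)/def2-SVP in the gas phase, came out 0.7 kcal/mol too small, which counts as a hit.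

What separates the members, read from methyl to cyclopropyl? The barrier in electronic energy above the separated molecules at ωB97M-V/def2-TZVP//B3LYP-D3(BJ)/def2-SVP in the gas phase of the cyclopropyl member lies 1.9 kcal/mol above that of the methyl member.

What has to be known next is the transition state of each member, where the reacting atoms form a ring of six atoms, exo. The group stands on C1. The bond to ask about is C6-C1. Then comes C2-O8, along with the charges on the four atoms these bonds join. The bond orders are of Wiberg's kind, in the IAO basis and the charges are IAO charges, at B3LYP-D3(BJ)/def2-SVP. The two members are about the same in the share of its change in bond order that C6-C1 has made, the share of its change in bond order that C2-O8 has made, the charge on C6, the charge on C2, the charge on C1 and the charge on O8, all at the transition state.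

Where on the path does the saddle point stand? The transition state is central in both members.

And where does the step end? Each member closes to a ring, `CC1=C(F)C[C@H](C)OC1` and `CC1=C(F)C[C@@H](C2CC2)OC1`. The reaction energy in electronic energy between the separate, relaxed molecules of the two sides at ωB97M-V/def2-TZVP//B3LYP-D3(BJ)/def2-SVP in the gas phase for the methyl member, -27.7 kcal/mol, is lower than that for the cyclopropyl member, -25.0 kcal/mol.

One question remains: how far do the barriers hang on the level of theory? The barrier in electronic energy above the separated molecules at B3LYP-D3(BJ)/def2-SVP in the gas phase for the methyl member, 21.7 kcal/mol, is lower than that for the cyclopropyl member, 24.4 kcal/mol.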